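`C=[C:4]([C:1](=O)O)/[C:6](C)=[N:3]/N`

A: The ring in which the bonds change has four atoms at the saddle point: C1, N3, C6 and C4. The reactant is `C=[C:4]([C:1](=O)O)/[C:6](C)=[N:3]/N`. C1 is the carbon of the carboxylic acid group and is bonded to C4. C4 also carries a terminal methylene group and is joined to C6. C6 bears a methyl group and is doubly bonded to N3, which holds an amino group.

B: And the product?

A: `C=[C:4]=[C:6](C)[N:3](N)[C:1](=O)O`. The acid group has moved from carbon to nitrogen. C1-N3 forms and C1-C4 breaks. C6-N3 drops to a single bond, and C6-C4 rises to a double bond. C4 keeps its double bond to the methylene group, so it ends with two double bonds.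

B: Where do the geometries come from?

A: The saddle point and the minima on both sides were optimised at B3LYP-D3(BJ)/def2-SVP. Every other level is a single point on those structures.

B: Then two things are open. How high is the barrier for this shift of the acid group? And what does each of the other levels do to it?

A: The convention comes before any energy: barriers are counted from the minimum at the reactant end of the path; unless something else is named they are given in electronic energy, in the gas phase, at B3LYP-D3(BJ)/def2-SVP.

B: Begin with the shifts. What happens when the dispersion term is left out and the basis set is kept?

A: For that change, going from B3LYP-D3(BJ)/def2-SVP to B3LYP/def2-SVP//B3LYP-D3(BJ)/def2-SVP, in electronic energy in the gas phase, moves the barrier, counted from the minimum at the reactant end of the path, by 0.2 kcal/mol, which counts as about the same.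

B: Next, the two levels with the other basis set.

A: For one of them, going from B3LYP-D3(BJ)/def2-SVP to M06-2X/def2-TZVP//B3LYP-D3(BJ)/def2-SVP, in electronic energy in the gas phase, raises the barrier, counted from the minimum at the reactant end of the path, by 2.3 kcal/mol. For the other, going from B3LYP-D3(BJ)/def2-SVP to ωB97M-V/def2-TZVP//B3LYP-D3(BJ)/def2-SVP, in electronic energy in the gas phase, raises the barrier, counted from the minimum at the reactant end of the path, by 1.1 kcal/mol.

B: Now the barriers themselves, in the same order of levels.

A: For the migration of C1 from C4 to N3, the barrier in electronic energy above the minimum at the reactant end of the path in the gas phase, always with the saddle point and the minima on both sides as optimised at B3LYP-D3(BJ)/def2-SVP, comes to 60.0 kcal/mol at B3LYP-D3(BJ)/def2-SVP, 59.8 kcal/mol at B3LYP/def2-SVP, 62.3 kcal/mol at M06-2X/def2-TZVP and 61.1 kcal/mol at ωB97M-V/def2-TZVP.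

B: What about the energy of the product side against the reactant side?

A: At the geometry's own level the computed result is a reaction energy in electronic energy between the minima at the two ends of the path at B3LYP-D3(BJ)/def2-SVP in the gas phase that comes to 16.1 kcal/mol. Leaving out the dispersion term leads to a reaction energy in electronic energy between the minima at the two ends of the path at B3LYP/def2-SVP//B3LYP-D3(BJ)/def2-SVP in the gas phase that comes to 15.6 kcal/mol.

B: And the remaining two levels?

A: One of them yields a reaction energy in electronic energy between the minima at the two ends of the path at M06-2X/def2-TZVP//B3LYP-D3(BJ)/def2-SVP in the gas phase that comes to 15.0 kcal/mol. The other single point comes out as a reaction energy in electronic energy between the minima at the two ends of the path at ωB97M-V/def2-TZVP//B3LYP-D3(BJ)/def2-SVP in the gas phase that comes to 16.1 kcal/mol.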